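Question: for the step `[H]/N=C\[N+:5](N)([O-:9])[CH2:6]C>>[H]/N=C\[N:5](N)[O:9][CH2:6]C`, how high is the barrier, how long are the two changing bonds at the saddle point, and where along the path does the transition state lie?

On seeing the structures, the forecaster thought of an alkyl group that would move from nitrogen to the neighbouring oxygen of an amine oxide in a single event. As drawn, the reactant `[H]/N=C\[N+:5](N)([O-:9])[CH2:6]C` carries a formal positive charge on N5 and a formal negative charge on O9. N5 also bears an amino group, the carbon of the imine unit and the ethyl group through C6. In the product `[H]/N=C\[N:5](N)[O:9][CH2:6]C` no formal charges remain, and the ethyl group hangs on oxygen. The bond C6-N5 breaks and the bond C6-O9 forms.

The forecaster reasoned that C6 would have to bridge N5 and O9 at once in a tight three-atom arrangement, and it reasoned that the orbital overlap there should be poor. It expected the amino group and the imine carbon on N5 to spread charge and to help the departure of C6 only slightly. It argued that the loss of formal charge separation should release energy, and that this would pull the saddle point somewhat toward the reactant side. In the forecaster's view the cost of the bridging geometry would outweigh these aids, and its guessed barrier was set accordingly. For the geometry, the forecaster pictured C6 roughly midway between its two partners, with both changing bonds expected to be stretched to about the same extent. The forecaster concluded that such a transition state should count as central.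

Now the computed answer, beginning with geometry. The ethyl group starts from C6-N5 measuring 1.52 Å at the reactant end of the path. The optimised saddle point has C6-N5 measuring 1.89 Å at the transition state. On this breaking bond, the forecast of 2.05 Å for C6-N5 was 0.16 Å too long. The other contact of the migrating carbon appears as C6-O9 measuring 1.95 Å. The forecast of 2.00 Å for C6-O9 was 0.05 Å too long, which counts as a hit. The saddle point is characterised by a single imaginary frequency of 867i cm-1.

The energy comes next, and a convention is needed for it: barriers are counted from the minimum at the reactant end of the path; unless something else is named they are given in electronic energy, in the gas phase, at ωB97M-V/def2-TZVP//B3LYP-D3(BJ)/def2-SVP. For the migration the calculation finds a barrier in electronic energy above the minimum at the reactant end of the path at ωB97M-V/def2-TZVP//B3LYP-D3(BJ)/def2-SVP in the gas phase that comes to 57.8 kcal/mol. As to this height, the blind forecast of 37.0 kcal/mol for the barrier in electronic energy above the minimum at the reactant end of the path at ωB97M-V/def2-TZVP//B3LYP-D3(BJ)/def2-SVP in the gas phase was 20.8 kcal/mol too low. The step as a whole has a reaction energy in electronic energy between the minima at the two ends of the path at ωB97M-V/def2-TZVP//B3LYP-D3(BJ)/def2-SVP in the gas phase that comes to -14.0 kcal/mol.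

What remains is the place of the transition state along the path, which is judged by bond orders; by bond order is meant the Wiberg bond order in the IAO basis, by charge the IAO charge, at B3LYP-D3(BJ)/def2-SVP. In these terms C6-N5 stands at 53% of its change in bond order at the transition state, and C6-O9 stands at 33% of its change in bond order. On average the two forming and breaking bonds stand at 43% of their change in bond order. Regarding its position, the blind forecast that the transition state would be central holds: this is a central transition state.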